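Both reactions start from the same diene, `FC(F)(F)[C:3]([CH:5]=[CH2:6])=[CH2:2]`, with its trifluoromethyl group on C3, and both give a ring by the same bond changes. The ethyl member, drawn in full, is `FC(F)(F)[C:3]([CH:5]=[CH2:6])=[CH2:2].CC/[CH:7]=[N:4]/C>>CC[C@@H:7]1[CH2:6][CH:5]=[C:3](C(F)(F)F)[CH2:2][N:4]1C`. C6-C7 forms and C2-N4 forms in the same step. The ring that closes holds six atoms: N4, C2, C3, C5, C6 and C7. C5-C3 rises to a double bond. C6-C5, C3-C2 and C7-N4 each drop to a single bond.

What differs between the two reactions? Only the group on C7 of the imine. The ethyl member uses `CC/[CH:7]=[N:4]/C`, and the 1,3-dioxolan-2-yl member uses `C/[N:4]=[CH:7]/C1OCCO1`. The varied group sits directly on C7, an atom that gains a new bond. It is one atom removed from N4 and from C6. Two questions are open. What does the change at C7 do to the barrier? And does its mark stay on C6-C7, or does it reach C2-N4 as well?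

Now the barrier. For the energies here, unless something else is named, barriers are counted from the separated molecules and given in electronic energy, in the gas phase, at ωB97M-V/def2-TZVP//B3LYP-D3(BJ)/def2-SVP. The members are compared by their endo transition states, and the exo ones are left out. Across this pair, from the 1,3-dioxolan-2-yl member to the ethyl member the barrier in electronic energy above the separated molecules at ωB97M-V/def2-TZVP//B3LYP-D3(BJ)/def2-SVP in the gas phase goes up by 1.1 kcal/mol, from 21.7 kcal/mol to 22.8 kcal/mol.

What does each transition state look like? For this comparison, by bond order is meant the Wiberg bond order in the IAO basis, at B3LYP-D3(BJ)/def2-SVP. The bond made at the carbon carrying the varied group comes up next: how far has C6-C7 come? In the calculation, the share of its change in bond order that C6-C7 has made at the transition state of the ethyl member, 24%, is smaller than that at the transition state of the 1,3-dioxolan-2-yl member, 35%.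

And the bond at the nitrogen of the imine, at the other end of the forming ring? In the optimised structures, the share of its change in bond order that C2-N4 has made at the transition state of the 1,3-dioxolan-2-yl member, 39%, is smaller than that at the transition state of the ethyl member, 51%.

How do the two bonds stand against each other within one member? Here, at the transition state of the ethyl member, C2-N4 is further along than C6-C7, while C2-N4 and C6-C7 are about equally far along at the transition state of the 1,3-dioxolan-2-yl member. The computed measure of evenness puts this in one number: the synchronicity at the transition state of the ethyl member, 0.64, is smaller than that at the transition state of the 1,3-dioxolan-2-yl member, 0.94.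

Where do the two saddle points stand along the path? As computed, the mean share of their change in bond order that the two forming bonds have made at the transition state of the 1,3-dioxolan-2-yl member, 37%, and that at the transition state of the ethyl member, 38%, are about the same, and the transition state is early in both members.

Where does the step end? On the product side, the reaction energy in electronic energy between the separate, relaxed molecules of the two sides at ωB97M-V/def2-TZVP//B3LYP-D3(BJ)/def2-SVP in the gas phase for the 1,3-dioxolan-2-yl member, -39.1 kcal/mol, is lower than that for the ethyl member, -35.7 kcal/mol.

The geometry calculation has barriers of its own to set beside those above: the barrier in electronic energy above the separated molecules at B3LYP-D3(BJ)/def2-SVP in the gas phase for the 1,3-dioxolan-2-yl member, 13.4 kcal/mol, is lower than that for the ethyl member, 16.4 kcal/mol.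

Does the progress of C2-N4 go along with the barrier in this pair?

In this pair the lower barrier in electronic energy above the separated molecules at ωB97M-V/def2-TZVP//B3LYP-D3(BJ)/def2-SVP in the gas phase goes with the smaller share of its change in bond order that C2-N4 has made at the transition state.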